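`COC(=O)[CH:4]=[N+:5]=[N-:7].COC[CH:9]=[S:1]`

At the saddle point, the ring in which the bonds change has five atoms, C4, N5 and N7 of the diazo compound and S1 and C9 of the thiocarbonyl compound, in the reaction `COC(=O)[CH:4]=[N+:5]=[N-:7].COC[CH:9]=[S:1]>>COC[C@H:9]1[N:7]=[N:5][C@@H:4](C(=O)OC)[S:1]1`. As drawn, from left to right, this step is a 1,3-dipolar cycloaddition of a diazo compound to a thiocarbonyl group. The drawn structures name the changes. Two bonds form: C4-S1 closes the ring on one side and N7-C9 on the other. C4-N5 drops to a single bond, and S1-C9 drops to a single bond. C4 carries the ester group and C9 the methoxymethyl group, and in the product `COC[C@H:9]1[N:7]=[N:5][C@@H:4](C(=O)OC)[S:1]1` S1 is bonded to both of these carbons. The transition state is s-cis: the non-reacting carbonyl group on C4 has its oxygen on the same side of its bond to C4 as the double bond C4-N5.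

The saddle point and the minima on both sides were optimised at B3LYP-D3(BJ)/def2-SVP in gas phase, and every other level is a single point on those geometries. How high is the barrier, and what number does each level yield on these structures? Unless something else is named, an energy here is an electronic energy at B3LYP-D3(BJ)/def2-SVP in the gas phase, and a barrier is counted from the separated molecules. The calculation finds a 3.4 kcal/mol barrier at B3LYP-D3(BJ)/def2-SVP in the gas phase, in electronic energy, above the separated molecules. The next level yields a 3.0 kcal/mol barrier at B3LYP-D3(BJ)/6-31G(d)//B3LYP-D3(BJ)/def2-SVP in the gas phase, in electronic energy, above the separated molecules. Then comes a 5.5 kcal/mol barrier at PBE0-D3(BJ)/def2-TZVP//B3LYP-D3(BJ)/def2-SVP in the gas phase, in electronic energy, above the separated molecules. The remaining level yields an 11.3 kcal/mol barrier at ωB97X-D/def2-TZVP//B3LYP-D3(BJ)/def2-SVP in the gas phase, in electronic energy, above the separated molecules.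

What does the step as a whole come to, between its two sides? The computed value for the geometry's own level is a -27.5 kcal/mol reaction energy at B3LYP-D3(BJ)/def2-SVP in the gas phase, in electronic energy, between the separate, relaxed molecules of the two sides. The next single point yields a -29.9 kcal/mol reaction energy at B3LYP-D3(BJ)/6-31G(d)//B3LYP-D3(BJ)/def2-SVP in the gas phase, in electronic energy, between the separate, relaxed molecules of the two sides. Then comes a -31.8 kcal/mol reaction energy at PBE0-D3(BJ)/def2-TZVP//B3LYP-D3(BJ)/def2-SVP in the gas phase, in electronic energy, between the separate, relaxed molecules of the two sides. The remaining level yields a -27.5 kcal/mol reaction energy at ωB97X-D/def2-TZVP//B3LYP-D3(BJ)/def2-SVP in the gas phase, in electronic energy, between the separate, relaxed molecules of the two sides.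

How far does each barrier stand from the number at the geometry's own level? Taking the levels in the same order, set against B3LYP-D3(BJ)/def2-SVP, B3LYP-D3(BJ)/6-31G(d)//B3LYP-D3(BJ)/def2-SVP moves the barrier, counted from the separated molecules, by 0.4 kcal/mol, which counts as about the same, both in electronic energy in the gas phase. For the next one, set against B3LYP-D3(BJ)/def2-SVP, PBE0-D3(BJ)/def2-TZVP//B3LYP-D3(BJ)/def2-SVP raises the barrier, counted from the separated molecules, by 2.1 kcal/mol, both in electronic energy in the gas phase. Finally, set against B3LYP-D3(BJ)/def2-SVP, ωB97X-D/def2-TZVP//B3LYP-D3(BJ)/def2-SVP raises the barrier, counted from the separated molecules, by 7.9 kcal/mol, both in electronic energy in the gas phase.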